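`[CH:8]#[N+:6][CH2-:4].CC(C)(C)[CH:3]=[C:1](C)C`

Start with what hangs on the reacting atoms. In the alkene, C1 carries two methyl groups, and its neighbour C3 carries one hydrogen and a tert-butyl group. The other molecule is small and bare: C4 has two hydrogens, C8 has one, and N6 sits between them with nothing else attached.

The step as drawn is `[CH:8]#[N+:6][CH2-:4].CC(C)(C)[CH:3]=[C:1](C)C>>CC(C)(C)[C@H:3]1[CH2:4][N:6]=[CH:8][C:1]1(C)C`.

As drawn, from left to right, this step is a 1,3-dipolar cycloaddition of a nitrile ylide to an alkene.

Two bonds form: C8-C1 and C4-C3. C1-C3 drops to a single bond, and N6-C8 drops from a triple to a double bond. The product is a ring of five atoms holding a carbon-nitrogen double bond.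

The forecaster reasoned that the unsubstituted ylide was a very reactive partner. It judged the alkene to be a harder partner. The methyl groups and the tert-butyl group would stand in the way of the incoming dipole. The forecaster expected a barrier above that of a simple terminal alkene. It reasoned that trading two pi bonds for two new single bonds would make the step run strongly downhill. It expected the quaternary carbon beside the carbon bearing the tert-butyl group to give back part of that gain.

For the energies, unless the sentence names something else, read every energy as electronic energy at ωB97M-V/def2-TZVP on geometries from B3LYP-D3(BJ)/def2-SVP in the gas phase and every barrier as measured from the separated molecules. What the drawn step costs comes out in the calculation as a barrier of 11.9 kcal/mol at ωB97M-V/def2-TZVP//B3LYP-D3(BJ)/def2-SVP in the gas phase, in electronic energy, above the separated molecules. The blind forecast of 13.0 kcal/mol for the barrier in electronic energy above the separated molecules at ωB97M-V/def2-TZVP//B3LYP-D3(BJ)/def2-SVP in the gas phase lies 1.1 kcal/mol over the calculated value and counts as a hit.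

The other starting point is the pair already sitting together, with a barrier of 15.8 kcal/mol at ωB97M-V/def2-TZVP//B3LYP-D3(BJ)/def2-SVP in the gas phase, in electronic energy, above the complex of the two partners. As a second look at the two zeros, counted from the complex of the two partners the barrier in electronic energy at B3LYP-D3(BJ)/def2-SVP in the gas phase is 5.1 kcal/mol higher than counted from the separated molecules. The depth of the complex is no sharp number here: in a double-zeta basis close partners borrow each other's basis functions, and that lowers both the complex and the transition state by a few kcal/mol against the separated molecules.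

Now the choice of method. Keeping the structures of the saddle point and of the minima on both sides as B3LYP-D3(BJ)/def2-SVP gave them, the barrier in electronic energy above the separated molecules in the gas phase is 9.1 kcal/mol at B3LYP-D3(BJ)/def2-SVP, 10.6 kcal/mol at M06-2X/6-311+G(d,p), 12.4 kcal/mol at M06-2X/def2-TZVP, 11.8 kcal/mol at ωB97X-D/6-311+G(d,p) and 11.9 kcal/mol at ωB97M-V/def2-TZVP. Each shift is counted from the method that made the geometries. Taking the pairs one at a time, from B3LYP-D3(BJ)/def2-SVP to M06-2X/6-311+G(d,p)//B3LYP-D3(BJ)/def2-SVP the barrier, counted from the separated molecules, rises by 1.5 kcal/mol; both barriers are in electronic energy in the gas phase. Next, from B3LYP-D3(BJ)/def2-SVP to M06-2X/def2-TZVP//B3LYP-D3(BJ)/def2-SVP the barrier, counted from the separated molecules, rises by 3.3 kcal/mol; both barriers are in electronic energy in the gas phase. Lastly, from B3LYP-D3(BJ)/def2-SVP to ωB97X-D/6-311+G(d,p)//B3LYP-D3(BJ)/def2-SVP the barrier, counted from the separated molecules, rises by 2.7 kcal/mol; both barriers are in electronic energy in the gas phase.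

That leaves the question of where the step leads. The path has a -68.0 kcal/mol reaction energy at ωB97M-V/def2-TZVP//B3LYP-D3(BJ)/def2-SVP in the gas phase, in electronic energy, between the minima at the two ends of the path. The geometry method shows a -59.5 kcal/mol reaction energy at B3LYP-D3(BJ)/def2-SVP in the gas phase, in electronic energy, between the minima at the two ends of the path. The step carries a -73.7 kcal/mol reaction energy at ωB97M-V/def2-TZVP//B3LYP-D3(BJ)/def2-SVP in the gas phase, in electronic energy, between the separate, relaxed molecules of the two sides. The blind forecast of -52.0 kcal/mol for the reaction energy in electronic energy between the separate, relaxed molecules of the two sides at ωB97M-V/def2-TZVP//B3LYP-D3(BJ)/def2-SVP in the gas phase lies 21.7 kcal/mol over the calculated value.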